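`[N-:9]=[N+:7]=[O:4].C[C:5](CC#N)=[CH2:8]>>C[C@:5]1(CC#N)[N:9]=[N:7][O:4][CH2:8]1`

`[N-:9]=[N+:7]=[O:4].CCC(=O)[C:5](C)=[CH2:8]>>CCC(=O)[C@@:5]1(C)[N:9]=[N:7][O:4][CH2:8]1`

One class holds both reactions shown: taken from left to right as drawn, either one is a 1,3-dipolar cycloaddition of nitrous oxide to an alkene.

In the cyanomethyl member and the propanoyl member alike, nitrous oxide stands on the left-hand side, its chain running from the terminal nitrogen N9 through the central nitrogen N7 to the oxygen O4. Beside it stands an alkene whose methylene end C8 is double-bonded to C5, and C5 carries a methyl group. On the right-hand side of each reaction stands one neutral molecule, a ring of five atoms in the sequence C5, N9, N7, O4, C8. That ring has two bonds that the left-hand side does not have: O4-C8 and N9-C5. No bond is lost outright: O4-N7 drops to a single bond, C8-C5 drops to a single bond, and the formal charges on N9 and N7 are gone. The one group that differs is the second substituent on C5. In the cyanomethyl member it is a methylene carbon bearing a cyano group; in the propanoyl member it is a carbonyl carbon bearing an ethyl group. On both sides of each reaction this group is bonded directly to C5, an atom whose bonds change, and on the right-hand side C5 is a ring atom.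

The same structures, those optimised in the gas phase, are used in both media; either member's reaction energy is a difference between the separate, relaxed molecules of the two sides: right-hand side less left-hand side; which member has the lower, that is the more negative, reaction energy is said only for differences above 1.0 kcal/mol; the reaction energies compared are electronic ones, from the single level B3LYP-D3(BJ)/def2-SVP. In the gas phase, -6.8 kcal/mol is computed as the reaction energy of the cyanomethyl member, -5.1 kcal/mol as that of the propanoyl member: the cyanomethyl member is lower in reaction energy by 1.7 kcal/mol. The cyanomethyl member has a reaction energy of -8.6 kcal/mol in a conductor-like polarizable continuum model of acetonitrile, the propanoyl member one of -6.4 kcal/mol; the two differ by 2.2 kcal/mol, with the cyanomethyl member the lower. Run the propanoyl member's reaction forwards and the cyanomethyl member's backwards, on paper: the energy of that exchange is the propanoyl member's reaction energy less the cyanomethyl member's. On going from the gas phase to the conductor-like model of acetonitrile the reaction energy of the cyanomethyl member shifts by -1.8 kcal/mol, the one of the propanoyl member by -1.3 kcal/mol; the difference between the two changes by 0.5 kcal/mol, from +1.7 kcal/mol to +2.2 kcal/mol. The count for this class covers 242 pairs built from 211 reactions: signs aside, the median is 1.8 kcal/mol for a reaction energy's shift and 0.6 kcal/mol for a difference's change, and 1.3 kcal/mol bounds the change in eight pairs out of ten; a lower member is named in the gas phase in 177 pairs; in the conductor-like model of acetonitrile that member stays lower in 161, gives way in 1, and the call is too close in 15; the pairs counted for the class include this pair. If a further pair from the class is to be judged, estimate the difference in the conductor-like model of acetonitrile by the one in the gas phase; eight times out of ten the two lie within 1.3 kcal/mol; of the 177 ranked pairs the ranking survives in 161; single reaction energies are shifted at least twice as much, 1.8 kcal/mol against 0.6 kcal/mol in the median; agreement between the two settings is counted; the accuracy of the continuum model is a separate matter. Carried over unchanged, this pair's difference would be off by 0.5 kcal/mol, within the 1.3 kcal/mol allowed; the cyanomethyl member stays the lower member, in the gas phase and in the conductor-like model of acetonitrile.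

How often such an estimate holds was counted on some computed cases of the class; for further cases it may hold less often.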